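`[CH2:4]=[NH+:3][CH2-:7].C[C:2](C)=[CH:9]C(F)F`

Both reactions start from the same dipole, `[CH2:4]=[NH+:3][CH2-:7]`, and in both the alkene carries two methyl groups on C2. The same new bonds form in each: C4-C2 and C7-C9. C4-N3 and C2-C9 each drop to a single bond. The difluoromethyl member, as drawn, is `[CH2:4]=[NH+:3][CH2-:7].C[C:2](C)=[CH:9]C(F)F>>C[C:2]1(C)[CH2:4][NH:3][CH2:7][C@@H:9]1C(F)F`. Its product, `CC1(C)CNC[C@@H]1C(F)F`, is a five-membered ring, and the trifluoromethyl member closes the same ring.

One thing differs, the group on C9. The difluoromethyl member uses the alkene `C[C:2](C)=[CH:9]C(F)F`, and the trifluoromethyl member uses `C[C:2](C)=[CH:9]C(F)(F)F`. The trifluoromethyl group has a fluorine where the difluoromethyl group has a hydrogen. That group stands directly on C9, an atom that gains a bond, and its own carbon gains or loses none. What does this one exchange do to the barrier? And does it reach both new bonds, or just the one at C9?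

The barrier comes first, and barriers are counted from the separated molecules; unless something else is named they are given in electronic energy, in the gas phase, at ωB97M-V/def2-TZVP//B3LYP-D3(BJ)/def2-SVP. The members are compared by their exo transition states, and the endo ones are left out. In the calculation, from the trifluoromethyl member to the difluoromethyl member the barrier in electronic energy above the separated molecules at ωB97M-V/def2-TZVP//B3LYP-D3(BJ)/def2-SVP in the gas phase goes up by 2.2 kcal/mol, from -1.7 kcal/mol to 0.5 kcal/mol.

How do the transition states look? The varied group stands on C9. The bond to ask about now is C7-C9. Side by side, C7-C9 at the transition state of the trifluoromethyl member, 2.64 Å, is longer than that bond at the transition state of the difluoromethyl member, 2.56 Å.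

What about the bond at the other alkene carbon? For this one, C4-C2 at the transition state of the trifluoromethyl member, 2.45 Å, is shorter than that bond at the transition state of the difluoromethyl member, 2.50 Å.

How do the two new bonds compare within one member? In the optimised structures, C7-C9 at the transition state of the difluoromethyl member, 2.56 Å, is longer than C4-C2, 2.50 Å. Likewise, C7-C9 at the transition state of the trifluoromethyl member, 2.64 Å, is longer than C4-C2, 2.45 Å.

Lengths leave open how far each bond has come, and for that question the bond orders are of Wiberg's kind, in the IAO basis, at B3LYP-D3(BJ)/def2-SVP. By this measure, C4-C2 and C7-C9 are about equally far along at the transition state of the difluoromethyl member. Turning to the other member, C4-C2 and C7-C9 are about equally far along at the transition state of the trifluoromethyl member. Across the pair, the two members are about the same in the share of its change in bond order that C4-C2 has made and the share of its change in bond order that C7-C9 has made, all at the transition state. As for the place on the path, the transition state is early in both members.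

Where does each reaction end? For the finished rings, the reaction energy in electronic energy between the separate, relaxed molecules of the two sides at ωB97M-V/def2-TZVP//B3LYP-D3(BJ)/def2-SVP in the gas phase for the trifluoromethyl member, -72.9 kcal/mol, and that for the difluoromethyl member, -73.0 kcal/mol, are about the same.

Does the C7-C9 distance at the transition state go along with the barrier in this pair?

In this pair the lower barrier in electronic energy above the separated molecules at ωB97M-V/def2-TZVP//B3LYP-D3(BJ)/def2-SVP in the gas phase goes with the longer C7-C9 distance at the transition state.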